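`Fc1ccccc1-c1cccc[n:3]1.[CH2:2]1[O:7][O:5]1`

Study notes: one saddle point, several barriers. On the pyridine side, N3 is a ring nitrogen with no group of its own, and the ring carbon next to it bears a phenyl ring with a fluorine beside the linking carbon. On the other side is a three-membered ring of C2, O5 and O7, and C2 carries two hydrogens.

As drawn: `Fc1ccccc1-c1cccc[n:3]1.[CH2:2]1[O:7][O:5]1>>Fc1ccccc1-c1cccc[n+:3]1[O-:7].[CH2:2]=[O:5]`.

As drawn, from left to right, this step is an oxidation of a pyridine at nitrogen to its N-oxide by a dioxirane.

N3-O7 forms, while O7-O5 and O7-C2 break, and O5-C2 rises to a double bond.

The forecaster pictured the lone pair of N3 attacking O7 along the line of the weak oxygen-oxygen bond. The forecaster expected the fluorophenyl ring to shield that lone pair and to make N3 slightly less nucleophilic. Both effects should push the barrier up. The parent dioxirane should be an eager oxygen donor, so its intrinsic barrier should be low. The forecaster reasoned that the barrier should balance these two influences. The forecaster argued that trading the peroxide ring for a strong carbon-oxygen double bond and a dative nitrogen-oxygen bond would be strongly downhill.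

So how high is the climb? Unless something else is named, an energy here is an electronic energy at ωB97M-V/def2-TZVP on geometries from B3LYP-D3(BJ)/def2-SVP in the gas phase and a barrier is counted from the separated molecules. The saddle point of this step has a barrier that comes to 19.5 kcal/mol above the separated molecules, in electronic energy at ωB97M-V/def2-TZVP//B3LYP-D3(BJ)/def2-SVP in the gas phase. The blind forecast of 14.0 kcal/mol for the barrier in electronic energy above the separated molecules at ωB97M-V/def2-TZVP//B3LYP-D3(BJ)/def2-SVP in the gas phase came out 5.5 kcal/mol too low.

Now through the kinds of energy, one at a time. Zero-point energy is the vibrational energy that a molecule keeps even in its lowest state. Putting that term in, the calculation shows a barrier that comes to 19.6 kcal/mol above the separated molecules, in electronic energy with zero-point energy at ωB97M-V/def2-TZVP//B3LYP-D3(BJ)/def2-SVP in the gas phase. Enthalpy brings a barrier that comes to 19.5 kcal/mol above the separated molecules, in enthalpy at ωB97M-V/def2-TZVP//B3LYP-D3(BJ)/def2-SVP in the gas phase. Free energy with harmonic modes arrives at a barrier that comes to 31.0 kcal/mol above the separated molecules, in free energy (harmonic, 1 atm) at ωB97M-V/def2-TZVP//B3LYP-D3(BJ)/def2-SVP in the gas phase. The Grimme treatment of the low modes gives a barrier that comes to 31.5 kcal/mol above the separated molecules, in free energy (low modes after Grimme, 1 atm) at ωB97M-V/def2-TZVP//B3LYP-D3(BJ)/def2-SVP in the gas phase. Moving to the other standard state, the harmonic treatment has a barrier that comes to 29.1 kcal/mol above the separated molecules, in free energy (harmonic, 1 M) at ωB97M-V/def2-TZVP//B3LYP-D3(BJ)/def2-SVP in the gas phase. The Grimme treatment at that state has a barrier that comes to 29.7 kcal/mol above the separated molecules, in free energy (low modes after Grimme, 1 M) at ωB97M-V/def2-TZVP//B3LYP-D3(BJ)/def2-SVP in the gas phase.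

Next question: where does the count start? Everything so far starts from the separated molecules. The other starting point is the minimum at the reactant end of the path, where the two partners sit as a complex. From there the saddle point has a barrier that comes to 25.2 kcal/mol above the complex of the two partners, in electronic energy at ωB97M-V/def2-TZVP//B3LYP-D3(BJ)/def2-SVP in the gas phase. Its free-energy counterpart is a barrier that comes to 26.3 kcal/mol above the complex of the two partners, in free energy (harmonic, 1 atm) at ωB97M-V/def2-TZVP//B3LYP-D3(BJ)/def2-SVP in the gas phase.

Last, where the step leads. The two sides differ by a reaction energy of -25.7 kcal/mol between the separate, relaxed molecules of the two sides, in electronic energy at ωB97M-V/def2-TZVP//B3LYP-D3(BJ)/def2-SVP in the gas phase. The blind forecast of -56.0 kcal/mol for the reaction energy in electronic energy between the separate, relaxed molecules of the two sides at ωB97M-V/def2-TZVP//B3LYP-D3(BJ)/def2-SVP in the gas phase came out 30.3 kcal/mol too low. The path ends on a reaction energy of -26.6 kcal/mol between the minima at the two ends of the path, in electronic energy at ωB97M-V/def2-TZVP//B3LYP-D3(BJ)/def2-SVP in the gas phase. The geometry level alone gives a reaction energy of -32.4 kcal/mol between the minima at the two ends of the path, in electronic energy at B3LYP-D3(BJ)/def2-SVP in the gas phase.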